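I start at the reactant end of the path, with the reaction as drawn: `C[C:1]([C-:5](C#N)[N+:3](c1c(F)c(F)c(F)c(F)c1F)=[CH2:9])=[O:7]>>C[C:1]1=[C:5](C#N)[N:3](c2c(F)c(F)c(F)c(F)c2F)[CH2:9][O:7]1`. As drawn, from left to right, this step is a ring closure of an acyl azomethine ylide to a 4-oxazoline.

I read the left side atom by atom. C5 carries the formal minus charge. It is bonded to the cyano group, to N3 and to C1. N3 carries the formal plus charge. It is bonded to C5, to the pentafluorophenyl ring and, by a double bond, to the methylene carbon C9. C1 carries a methyl group and a double bond to O7. So the chain runs O7, C1, C5, N3, C9, and its two ends are O7 and C9.

Now the right side. O7 is bonded to C9. That is the one new bond: C9-O7 forms and closes a ring. I count the ring atoms: C1, C5, N3, C9, O7. That makes five. The right side carries no formal charge. Both sides hold the same atoms. I compare the other bonds one at a time. C5-C1 rises to a double bond. N3-C9 drops to a single bond. C1-O7 drops to a single bond. I commit to C9-O7 as the bond to follow, and I leave the others to the drawing.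

Now I need numbers, and I fix their terms. The setting, unless another is named: electronic energy, B3LYP-D3(BJ)/def2-SVP, the gas phase, with a barrier measured from the minimum at the reactant end of the path. By bond order is meant the Wiberg bond order in the IAO basis.

I put my eye on C9 and O7. At 2% of the stretch of the path in which the bonds change, the electronic energy at B3LYP-D3(BJ)/def2-SVP in the gas phase is 5.4 kcal/mol above the minimum at the reactant end of the path, with C9-O7 at 2.49 Å (bond order 0.15).

How high is the barrier? The calculation gives a barrier of 6.7 kcal/mol at B3LYP-D3(BJ)/def2-SVP in the gas phase, in electronic energy, above the minimum at the reactant end of the path. Beside it stands a barrier of 5.8 kcal/mol at ωB97M-V/def2-TZVP//B3LYP-D3(BJ)/def2-SVP in the gas phase, in electronic energy, above the minimum at the reactant end of the path.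

Where does the transition state lie? The transition state comes at 42% of the stretch of the path in which the bonds change. How far has the bond change come at that point? Judged by how far the bond change has come at the transition state, 28% (under 40% early, over 60% late), the transition state is early; the per cent of the stretch says where it lies on the way, which is another measure. The path runs in one stage.

At what point is C9-O7 midway through its change? C9-O7 reaches half of its change at 61% of the stretch of the path in which the bonds change.

I return to C9 and O7 once more. At 98% of the stretch of the path in which the bonds change, the electronic energy at B3LYP-D3(BJ)/def2-SVP in the gas phase is 7.6 kcal/mol below the minimum at the reactant end of the path, with C9-O7 at 1.48 Å (bond order 0.88). The path goes on beyond the point at 98% of that stretch: the energy there is still 3.0 kcal/mol above the minimum at the product end of the path. The calculation finds a reaction energy of -10.6 kcal/mol at B3LYP-D3(BJ)/def2-SVP in the gas phase, in electronic energy, between the minima at the two ends of the path.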